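On seeing `O=C1C[N:8]2[CH2:6][C@@H]12` and `O=C1C[NH+:8]2[CH-:6][C@@H]12` side by side, the forecaster thought of a hydrogen shift between two neighbouring atoms of the three-membered ring. The drawn structures show what is at stake. H6 sits on C6 in the reactant and on N8 in the product. C6 and N8 are bonded to each other throughout, so the reacting atoms make up a ring of three atoms at the saddle point. The C6-H6 bond breaks and the N8-H6 bond forms, and the skeleton is otherwise drawn the same on both sides. In the product N8 carries a formal positive charge and C6 a formal negative charge.

The forecaster reasoned that several features of the structures should make the climb costly. It reasoned that the lone pair on nitrogen would be a poor internal base, since the forecaster pictured it as tied into the bicyclic framework and, mistakenly, as partly engaged with the carbonyl group, which is in fact separated from N8 by saturated carbons and not conjugated with it. The forecaster held that the negative carbon would lack any stabilising substituent, because it thought the carbonyl group too remote to be conjugated with that centre. The tight triangular arrangement of the migrating hydrogen was expected to add a cost of its own. The forecaster concluded that the charge-separated product should lie high above the reactant. From that it inferred that the transition state should look like the product, with the bond from carbon to hydrogen expected to be considerably stretched and the bond from nitrogen to hydrogen expected to be already fairly short.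

The geometry is the natural place to begin. In the calculation, the path runs in one stage, and the saddle point has a single imaginary frequency of 1098i cm-1. For reference, the calculation gives C6-H6 at 1.09 Å at the reactant end of the path, and it gives N8-H6 at 1.02 Å at the product end of the path. Between these two ends, the saddle point shows lengths of 1.16 Å for N8-H6 and 1.41 Å for C6-H6 at the transition state. For the electronic description, charges are IAO charges and bond orders are Wiberg bond orders in the IAO basis. The calculation gives an N8-H6 bond order of 0.54 at the transition state and a C6-H6 bond order of 0.35. Expressed as progress, the two forming and breaking bonds have made 62% of their change in bond order on average. The charge on the carbon centre can be followed as well: the calculation gives -0.15 e on C6 at the reactant end of the path and then -0.33 e on C6 at the transition state.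

The energies need a convention: energies are given in electronic energy at B3LYP-D3(BJ)/def2-SVP in the gas phase, unless something else is named, and a barrier is counted from the minimum at the reactant end of the path. The calculation puts the charge-separated product at a reaction energy of 47.9 kcal/mol in electronic energy between the minima at the two ends of the path at B3LYP-D3(BJ)/def2-SVP in the gas phase. For the height of the saddle point, three levels of theory are available, and the same saddle point gives a barrier in electronic energy above the minimum at the reactant end of the path in the gas phase of 68.3 kcal/mol at M06-2X/def2-TZVP, 66.6 kcal/mol at ωB97M-V/def2-TZVP and 67.1 kcal/mol at B3LYP-D3(BJ)/def2-SVP.

What remains is the comparison, item by item. On the energy, the blind forecast of 68.0 kcal/mol for the barrier in electronic energy above the minimum at the reactant end of the path at B3LYP-D3(BJ)/def2-SVP in the gas phase came out 0.9 kcal/mol too high, which counts as a hit. On the forming bond, the blind forecast of 1.28 Å for N8-H6 at the transition state came out 0.12 Å too long, which counts as a hit. On the breaking bond, the forecast of 1.38 Å for C6-H6 came out 0.03 Å too short, which counts as a hit. On the character of the saddle point, the blind forecast that the transition state would be late holds: the transition state is late.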